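`FC(F)(F)O[C:4]1=[CH:7]CCC[C@@H:9]1[N:1]=[N+:6]=[N-:2]`

N2-C7 has to be made and N1-C9 has to be broken, and you can read both off the drawing: `FC(F)(F)O[C:4]1=[CH:7]CCC[C@@H:9]1[N:1]=[N+:6]=[N-:2]>>FC(F)(F)O[C:4]1=[CH:9]CCC[C@H:7]1[N:2]=[N+:6]=[N-:1]`. The step drawn here, read from left to right, is a [3,3]-sigmatropic shift of an allylic azide (Winstein rearrangement). The two sides of this step are mirror images of one molecule, which a drawing without stereo marks does not show: the step is degenerate. What is the reactant, then? It is a six-membered carbon ring with one double bond, C4-C7, and three methylene groups running from C7 round to C9. C4 carries the trifluoromethoxy group through its oxygen, and C7 carries one hydrogen. C9 is the stereocentre: it bears one hydrogen and the azide chain, bound through N1, with N6 in the middle under a formal plus charge and N2 at the end under a formal minus charge. What is new in the product? N2-C7 forms, so C7 is now the stereocentre, with one hydrogen and the azide chain, and N1 is the end of the chain, under the formal minus charge. N1-C9 breaks, C4-C7 drops to a single bond and C9-C4 rises to a double bond, which leaves C9 as an alkene carbon with one hydrogen. The geometries come from B3LYP-D3(BJ)/def2-SVP; the barriers, electronic energies in the gas phase, count from the reactant at its lowest located minimum. This step's barrier is 28.6 kcal/mol at B3LYP/def2-SVP and 25.9 kcal/mol at B3LYP-D3(BJ)/def2-SVP: it moves by -2.7 kcal/mol. Computed alike, 141 steps of its class show a median move of -2.5 kcal/mol; the middle eight tenths reach from -3.1 kcal/mol to -1.7 kcal/mol: this step lies inside that span. Take the barrier at B3LYP/def2-SVP of a next step computed alike and add the median of its class; the barrier at B3LYP-D3(BJ)/def2-SVP should lie within 0.8 kcal/mol of that: of the steps counted, eight of ten or more bear that out. The bare distance between this step's two barriers is 2.7 kcal/mol; with the median added the sum reads 26.1 kcal/mol and misses by 0.2 kcal/mol: within the allowance. None of the 141 steps counted is this step.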